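`C[c:6]1[n:2][n:7][n:4](-c2ccc(F)cc2)[n:9]1`

A methyl group sits on C6 and a phenyl ring bearing fluorine para to its point of attachment sits on N4 in the step `C[c:6]1[n:2][n:7][n:4](-c2ccc(F)cc2)[n:9]1>>C[C:6]#[N+:9][N-:4]c1ccc(F)cc1.[N:2]#[N:7]`. The step drawn here, read from left to right, is a loss of dinitrogen from a 2,5-disubstituted tetrazole to a nitrile imine.

Start with the left-hand side, `C[c:6]1[n:2][n:7][n:4](-c2ccc(F)cc2)[n:9]1`. The ring there has five atoms: one carbon and four nitrogens. Reading round it from the carbon gives C6, N2, N7, N4 and N9, and N9 is bonded back to C6. The methyl group is the one substituent on C6, whose ring neighbours are N2 and N9. The fluorophenyl group is the one substituent on N4, whose ring neighbours are N7 and N9. N2, N7 and N9 carry no group. The two substituted ring atoms therefore stand apart, with N9 alone between them on one side and the pair N2 and N7 between them on the other.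

The right-hand side has two molecules. Dinitrogen, `[N:2]#[N:7]`, is made of N2 and N7, the two neighbouring ring atoms that carry no group. The other product, `C[C:6]#[N+:9][N-:4]c1ccc(F)cc1`, keeps everything else: the methyl group on C6, C6 joined to N9, N9 joined to N4, and the fluorophenyl group on N4. It is an open chain, with no ring left from the tetrazole. As drawn, it carries a positive formal charge on N9 and a negative one on N4, and the molecule as a whole is neutral.

Two bonds must break to get there. C6-N2 breaks, which cuts the pair N2 and N7 from the carbon side of the ring. N4-N7 breaks, which cuts the same pair from the other side. Nothing new forms between atoms that were apart. The other two changes lie in bonds that survive: C6-N9 is drawn as a triple bond in the product, and N7-N2 is the triple bond of dinitrogen. Each breaking bond ends at a ring atom that carries a substituent: C6 with its methyl group, N4 with its fluorophenyl group. How far have C6-N2 and N4-N7 gone at the saddle point?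

A bond's progress is the share made of its change in Wiberg bond order from end to end of the path; the energies, electronic, in the gas phase, at B3LYP-D3(BJ)/def2-SVP, count from the minimum at the reactant end of the path. The barrier comes to 39.1 kcal/mol, the reaction energy to +19.1 kcal/mol. At the saddle point C6-N2 measures 1.78 Å (bond order 0.54) and N4-N7 measures 2.20 Å (bond order 0.30). There the two breaking bonds have come 68% of their way on the mean; in its class, 74 steps computed alike, the median is 68% and eight of ten lie between 67% and 71%: this step lies at that median. These steps split at their median reaction energy, +20.4 kcal/mol: the less uphill half has its saddle points at a median of 68%, the other half at 69%: within a point of each other: in this class the two halves do not part; this step is of the less uphill half. From class to class: of the 87 classes computed alike, the third whose median reaction energies are the most downhill (-107.9 kcal/mol to -31.5 kcal/mol) has its classes' saddle points at a median of 27%, the middle third 39%, the third at the uphill end (-9.5 kcal/mol to +39.7 kcal/mol) 51%; this step's class, at +20.4 kcal/mol, is of the last third; for related steps textbooks know this direction, the more downhill the earlier the saddle point, as the Hammond postulate. Within 3 points of the median of this step's class: there lie eight of ten or more of its steps, and so much a next step of the class has to allow for.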